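`FC(F)(F)[C:3]([CH:5]=[C:1]=[O:4])=[O:7].[CH2:9]=[O:10]>>FC(F)(F)[C:3]1=[CH:5][C:1](=[O:4])[O:10][CH2:9][O:7]1`

`c1ccc(O[C:3]([CH:5]=[C:1]=[O:4])=[O:7])cc1.[CH2:9]=[O:10]>>c1ccc(O[C:3]2=[CH:5][C:1](=[O:4])[O:10][CH2:9][O:7]2)cc1`

The two reactions shown share their class: either one, taken from left to right as drawn, is a [4+2] cycloaddition of an alpha-oxoketene with a carbonyl compound to a 1,3-dioxin-4-one.

Same in both: the small partner on the left is formaldehyde, atoms C9 and O10. Its partner is an open chain: C3 carries O7 as a carbonyl oxygen and is bonded to C5, and C5 is doubly bonded to C1, the ketene carbon, which carries O4. The right-hand side is one molecule each time, a six-membered ring running C3, C5, C1, O10, C9, O7, with O4 as a carbonyl oxygen on C1. Note the new bonds, the same pair for both reactions: O7-C9 forms and C1-O10 forms. Three double bonds of the left-hand side are gone: O7-C3, C5-C1 and C9-O10 each drops to a single bond. C3-C5 rises to a double bond. The one changed group stands on C3: the trifluoromethyl member has a trifluoromethyl group there, attached through its carbon, and the phenoxy member has a phenoxy group, attached through its oxygen. C3 is one of the atoms whose bonds change, and the group is bonded directly to it on both sides: on a carbonyl carbon on the left, on a ring carbon of the new double bond on the right.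

The reaction energies compared are electronic ones, for the gas phase; two reaction energies within 1.0 kcal/mol of each other are too close to call; otherwise the more negative one is named as the lower; right-hand side less left-hand side, taken between the separate, relaxed molecules of the two sides: that is either member's reaction energy; reactants and products keep the structures optimised at B3LYP-D3(BJ)/def2-SVP, at whichever level their energy is computed.

The trifluoromethyl member has a reaction energy of -31.4 kcal/mol at B3LYP/def2-SVP, the phenoxy member one of -20.7 kcal/mol; the two differ by 10.7 kcal/mol, with the trifluoromethyl member the lower.

At B3LYP-D3(BJ)/def2-SVP, -35.2 kcal/mol is computed as the reaction energy of the trifluoromethyl member, -25.2 kcal/mol as that of the phenoxy member; the two differ by 10.0 kcal/mol, with the trifluoromethyl member the lower.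

Subtracting the trifluoromethyl member's reaction energy from the phenoxy member's gives the energy of a formal exchange: the phenoxy member's reaction forwards, the trifluoromethyl member's backwards.

As the level changes, the trifluoromethyl member's reaction energy shifts by -3.8 kcal/mol, the phenoxy member's by -4.5 kcal/mol; the difference was +10.7 kcal/mol and becomes +10.0 kcal/mol: a change of 0.7 kcal/mol.

From 468 reactions of this class 824 pairs were formed and counted: a pair's difference changes by a median of 0.5 kcal/mol, against 5.6 kcal/mol for a reaction energy alone, both as sizes; in eight pairs out of ten the change is 1.1 kcal/mol or less; 568 pairs can be ranked at B3LYP/def2-SVP, and at B3LYP-D3(BJ)/def2-SVP the ranking is unchanged in 499, reversed in 1 and lost, as too close, in 68; this pair is part of that count.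

Looking ahead to the next pair of this class, estimate the difference at B3LYP-D3(BJ)/def2-SVP by the one at B3LYP/def2-SVP; eight times out of ten the two lie within 1.1 kcal/mol; of the 568 ranked pairs the ranking survives in 499; single reaction energies are shifted at least twice as much, 5.6 kcal/mol against 0.5 kcal/mol in the median; agreement between the two settings is counted; the accuracy of either level is a separate matter.

The rule, applied to this pair, misses by 0.7 kcal/mol, within the 1.1 kcal/mol allowed; the trifluoromethyl member stays the lower member, at B3LYP/def2-SVP and at B3LYP-D3(BJ)/def2-SVP.

How often such an estimate holds was counted on some computed cases of the class; for further cases it may hold less often.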